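A: Reading `C[S@H+:6][Si-:4](c1ccncc1)c1ccncc1>>C[S:6][SiH:4](c1ccncc1)c1ccncc1`, Si4-H6 forms and S6-H6 breaks. The step drawn here, read from left to right, is a shift of a hydrogen from sulfur to silicon in the Lewis adduct of a silylene with a single thiol molecule, the second half of the insertion into the S-H bond, computed in the gas phase.

B: What sits on the two reacting atoms?

A: Si4 carries two pyridine rings and a formal negative charge. S6 carries a methyl group, H6 and a formal positive charge, and Si4-S6 joins the two atoms on both sides of the arrow.

B: So H6 crosses between neighbours. How long are the two bonds at the saddle point, and which has come further?

A: The sulfur side begins with S6-H6 measuring 1.35 Å at the reactant end of the path. The saddle point shows Si4-H6 at 1.68 Å and S6-H6 at 1.60 Å at the transition state. The charges are IAO charges and the bond orders are of Wiberg's kind, in the IAO basis, at B3LYP-D3(BJ)/def2-SVP. Si4-H6 has covered 56% of the way to its product bond order at the transition state, and S6-H6 has covered 54% of the way to its product bond order. At the transition state, Si4-H6 and S6-H6 are about equally far along.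

B: Where does that place the saddle point, and how many stages does the path take?

A: The saddle point is central, and the path has a single stage.

B: And Si4-S6 at that point?

A: The structure has Si4-S6 with a bond order of 0.72 at the transition state.

B: Which atoms take up the electrons as H6 moves across?

A: The three atoms begin with Si4 with a charge of 0.27 e at the reactant end of the path, S6 with a charge of 0.20 e and H6 with a charge of 0.10 e. The saddle point carries Si4 with a charge of 0.47 e at the transition state, S6 with a charge of -0.03 e and H6 with a charge of 0.06 e.

B: Which motion makes up the imaginary mode?

A: The saddle point has a single imaginary frequency of 808i cm-1. Of the stretching of the two forming and breaking bonds in the imaginary mode, S6-H6 makes up 61%.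

B: How high is the climb to that point?

A: Energies are given in electronic energy at ωB97M-V/def2-TZVP//B3LYP-D3(BJ)/def2-SVP in the gas phase and a barrier is counted from the minimum at the reactant end of the path, unless something else is named. The calculation gives a 17.0 kcal/mol barrier above the minimum at the reactant end of the path, in electronic energy at ωB97M-V/def2-TZVP//B3LYP-D3(BJ)/def2-SVP in the gas phase.

B: And where does the step end?

A: It closes with a -48.0 kcal/mol reaction energy between the minima at the two ends of the path, in electronic energy at ωB97M-V/def2-TZVP//B3LYP-D3(BJ)/def2-SVP in the gas phase.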